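`C[CH:7](C)[C@H:8]1O[C@H:4]1[CH3:5]`

A: Start with the ring of atoms in which the bonds change: H5, C5, C4, C8, C7 and H7. At the saddle point these reacting atoms form a ring of six atoms.

B: Where do they sit in the starting material?

A: The reactant is `C[CH:7](C)[C@H:8]1O[C@H:4]1[CH3:5]`. C8 and C4 are the two carbons of the three-membered ether ring. C8 carries the isopropyl carbon C7 with its hydrogen H7. C4 carries the methyl carbon C5, and H5 is one of the hydrogens on C5.

B: Which bonds change, then?

A: C7-H7 breaks and C5-H5 breaks, and the two hydrogens join as H7-H5 forms. In the same step C8-C4 breaks, while the oxygen keeps both of its carbons. C7-C8 rises to a double bond, and C4-C5 rises to a double bond.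

B: So the small ring opens at its carbon-carbon side, and the products are an open-chain ether with two double bonds and dihydrogen.

A: Yes: `C=COC=C(C)C` and `[H][H]`.

B: Three bonds break and one forms. How high is the barrier, and how does the number differ from one level of theory to another? Set the convention before any number.

A: Throughout, the level is B3LYP-D3(BJ)/def2-SVP in the gas phase and the energies are given in electronic energy, unless something else is named; a barrier is counted from the minimum at the reactant end of the path.

B: And the barriers?

A: For this saddle point, with the saddle point and the minima on both sides kept as optimised at B3LYP-D3(BJ)/def2-SVP, the barrier in electronic energy above the minimum at the reactant end of the path in the gas phase comes to 74.0 kcal/mol at B3LYP-D3(BJ)/def2-SVP, 80.4 kcal/mol at M06-2X/def2-TZVP and 81.6 kcal/mol at ωB97M-V/def2-TZVP.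

B: What about the reaction energy at the geometry's own level?

A: The two ends of the path are separated by a 28.8 kcal/mol reaction energy in electronic energy between the minima at the two ends of the path at B3LYP-D3(BJ)/def2-SVP in the gas phase.

B: The second level?

A: There the calculation gives a 32.2 kcal/mol reaction energy in electronic energy between the minima at the two ends of the path at M06-2X/def2-TZVP//B3LYP-D3(BJ)/def2-SVP in the gas phase.

B: The third?

A: The single points yield a 33.0 kcal/mol reaction energy in electronic energy between the minima at the two ends of the path at ωB97M-V/def2-TZVP//B3LYP-D3(BJ)/def2-SVP in the gas phase.

B: Now the shifts of the barrier, in the same order of levels.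

A: In the computed numbers, going from B3LYP-D3(BJ)/def2-SVP to M06-2X/def2-TZVP//B3LYP-D3(BJ)/def2-SVP, in electronic energy in the gas phase, raises the barrier, counted from the minimum at the reactant end of the path, by 6.4 kcal/mol.

B: The other one?

A: Likewise, going from B3LYP-D3(BJ)/def2-SVP to ωB97M-V/def2-TZVP//B3LYP-D3(BJ)/def2-SVP, in electronic energy in the gas phase, raises the barrier, counted from the minimum at the reactant end of the path, by 7.7 kcal/mol.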